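Note to self on one step: `C=C[C:1]#[N+:9][O-:4].CO[C:6]#[CH:5]>>C=C[c:1]1[n:9][o:4][c:6](OC)[cH:5]1`.

The forecaster pictured a linear three-atom dipole that would add across the triple bond and close a five-membered ring. The step drawn here, read from left to right, is a 1,3-dipolar cycloaddition of a nitrile oxide to an alkyne. Partner A is `C=C[C:1]#[N+:9][O-:4]`, which bears C1, O4 and N9, and partner B is `[CH:5]#[C:6]OC`, which bears C5 and C6.

Reading the drawing: C1 carries the vinyl group and is bonded to N9, and N9 carries O4. N9 has a formal positive charge and O4 a formal negative one. C6 carries the methoxy group, and C5 is the terminal carbon of the triple bond. In the product C1 is bonded to C5 and O4 to C6, so C1, N9, O4, C6 and C5 make up a ring of five atoms. Two bonds form, C1-C5 and O4-C6.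

Now the forecast, step by step. The forecaster reasoned that the step should be strongly exothermic because two pi bonds would be traded for two sigma bonds. The forecaster concluded that the transition state should come early with both forming bonds still long. The forecaster reasoned that the methoxy group would push electron density onto C5 and leave C6 with the positive character. The forecaster judged C1 to be the electrophilic terminus of partner A and O4 to be its nucleophilic end. C5 attacking C1 would then be the natural pairing. That bond should run ahead at the transition state, while O4-C6 should trail and stay the longer of the two. The forecaster guessed a length for each of these bonds.

For the barrier, the forecaster reasoned that the electron-rich alkyne should narrow the gap between the partners. Both partners would still have to bend, and that should cost some distortion. Conjugation with the vinyl group should add a little to the barrier. The forecaster guessed one figure for it from these considerations.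

On to the calculation. Unless something else is named, an energy here is an electronic energy at ωB97M-V/def2-TZVP on geometries from B3LYP-D3(BJ)/def2-SVP in the gas phase and a barrier is counted from the separated molecules. The two ends of the step come first: the calculation has a -95.0 kcal/mol reaction energy between the separate, relaxed molecules of the two sides, in electronic energy at ωB97M-V/def2-TZVP//B3LYP-D3(BJ)/def2-SVP in the gas phase.

Next, the medium. Going from the gas phase to the SMD (solvation model based on density) continuum model of toluene at B3LYP-D3(BJ)/def2-SVP, in electronic energy, raises the barrier, counted from the separated molecules, by 1.6 kcal/mol. Going from the gas phase to the SMD (solvation model based on density) continuum model of acetonitrile at B3LYP-D3(BJ)/def2-SVP, in electronic energy, raises the barrier, counted from the separated molecules, by 2.0 kcal/mol.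

Then the height of the climb in the gas phase. Level after level on the same structures (the saddle point and the minima on both sides, from B3LYP-D3(BJ)/def2-SVP), the barrier in electronic energy above the separated molecules in the gas phase reads 8.6 kcal/mol at B3LYP-D3(BJ)/def2-SVP, 6.9 kcal/mol at B3LYP-D3(BJ)/6-31G(d), 14.7 kcal/mol at M06-2X/6-311+G(d,p), 16.4 kcal/mol at M06-2X/def2-TZVP and 14.2 kcal/mol at ωB97M-V/def2-TZVP. The blind forecast of 12.0 kcal/mol for the barrier in electronic energy above the separated molecules at ωB97M-V/def2-TZVP//B3LYP-D3(BJ)/def2-SVP in the gas phase was 2.2 kcal/mol too low.

What does the saddle point look like? The closed ring gives the yardstick, with C1-C5 at 1.43 Å at the product end of the path and O4-C6 at 1.34 Å. The optimised saddle point has C1-C5 at 2.17 Å at the transition state. The forecast of 2.15 Å for C1-C5 was 0.02 Å too short, which counts as a hit. The second new bond stands with O4-C6 at 2.70 Å. The forecast of 2.45 Å for O4-C6 was 0.25 Å too short.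

Lengths are one measure, and bond orders and charges are the other. Bond orders are Wiberg bond orders in the IAO basis and charges are IAO charges, at B3LYP-D3(BJ)/def2-SVP. Inside the partners the saddle point has N9-O4 with a bond order of 1.40 at the transition state, C1-N9 with a bond order of 2.07 and C5-C6 with a bond order of 2.48. On the charge side, partner A has taken up 0.08 e of charge at the transition state, and partner B has given up 0.08 e of charge at the transition state. The path has a single stage, and along the path C1-C5 changes before O4-C6.

Now the new bonds themselves. The saddle point has C1-C5 with a bond order of 0.27 at the transition state and O4-C6 with a bond order of 0.12. C1-C5 has covered 22% of the way to its product bond order, and O4-C6 has covered 11% of the way to its product bond order. The two forming bonds have made 16% of their change in bond order on average. The blind forecast that the transition state would be early holds: the transition state is early.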